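A: On seeing `O=C1c2c(c3c4cc(O)ccc4[nH]c3c3ccccc23)C(=O)N1C(CO)C[OH:3].Cn1cc[n+:5]([C:1](C)=O)c1.CC(C)[C:6](=O)[O-:2]>>C[C:1](=O)[O:3]C[C@@H](CO)N1C(=O)c2c(c3c4cc(O)ccc4[nH]c3c3ccccc23)C1=O.CC(C)[C:6](=O)[OH:2].Cn1cc[n:5]c1`, the forecaster thought that the isobutyrate would pull H3 off O3 while O3 would attack C1 and neutral methylimidazole would leave.

A: The step is an acyl transfer from an acyl imidazolium ion to an alcohol, with a carboxylate taking the proton.

B: What did the forecaster have to go on?

A: The forecaster saw the structures, the bonds that change, the method and the questions, but no number.

B: What did it weigh for the barrier?

A: The forecaster reasoned that the two charges would remain close together at the transition state. It judged that the acetyl carbon would be highly electrophilic and the leaving group excellent. The main costs would be reorganising the ion pair and bending the acyl group out of plane. The forecaster inferred a figure for the barrier from those costs.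

B: And what did it picture for the proton?

A: The forecaster argued that bare alkoxide character on O3 would be costly in the gas phase. Proton transfer to the carboxylate should accompany attack on C1. It expected the proton to be roughly shared and leaning toward O2.

B: What about the leaving group?

A: The forecaster expected C1 to approach tetrahedral at the saddle point. It reasoned that the leaving group would depart easily and that C1-N5 would stretch as electron density entered the carbonyl. Expulsion should finish beyond the saddle point.

B: Now the calculation. What stands behind its numbers?

A: The coordinates and energies were obtained with the neural network potential OrbMol v2. The potential was trained to match ωB97M-V/def2-TZVPD. A small network trained on similar steps at the potential's target DFT level corrected the electronic energies. The scale is gas-phase electronic energy, from the starting minimum; at the start of the path the molecules lie together as one complex.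

B: How high is the climb?

A: The step has a barrier that comes to 5.6 kcal/mol. The blind forecast of 12.0 kcal/mol for the barrier ended up 6.4 kcal/mol too high. The barrier counts from a single arrangement and conformer of the partners, and a lower one is not ruled out.

B: And the energy of the step itself?

A: The same step carries an energy change of -17.3 kcal/mol from start to end of the path, with the products still together as one complex.

B: Which bonds form?

A: Two bonds form, O3-C1 and H3-O2. The carbon-oxygen contact shows O3-C1 at 1.92 Å at the transition state, against O3-C1 at 1.36 Å at the path's product end. The proton's new partner shows H3-O2 of length 1.25 Å in the transition state, against H3-O2 at 0.98 Å at the path's end.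

B: How far have the bonds changed at the saddle point?

A: Bond orders are Wiberg's, taken from GFN2-xTB. The saddle point carries a bond order of 0.33 for O3-C1 in the transition structure, a bond order of 0.38 for H3-O2 and a bond order of 1.35 for C6-O2. For the two bonds that break, it carries a bond order of 0.85 for C1-N5 and a bond order of 0.45 for O3-H3.

B: What are the lengths of those two, beginning with the bond to the leaving group?

A: The computation shows C1-N5 measuring 1.46 Å at the path's reactant end and C1-N5 at 1.50 Å at the saddle. The forecast of 1.70 Å for C1-N5 ended up 0.20 Å too long.

B: And the bond to the proton?

A: The optimised structures show O3-H3 at 1.00 Å at the reactant end and O3-H3 at 1.16 Å in the transition structure. The guess of 1.20 Å for O3-H3 ended up 0.04 Å too long. The guess that the proton would lean toward O2 did not hold, as it is still closer to O3 at the saddle point. Electronic energies include no zero-point energy, while a hydrogen moves in this step. Not drawn is a hydrogen bond at the transition state and at the end, from a hydroxyl hydrogen that stays on its atom to a carbonyl oxygen (one bond from C1). The path ends with the imidazole off the carbon, and a shallow adduct in between cannot be ruled out at the reference level.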